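`C/[C:8](=[CH:1]/O)[NH:7][CH2:3][CH2:9]C`

At the saddle point of this step the reacting atoms C1, C8, N7, C3 and C9 form a ring of five atoms, and the reaction as drawn is `C/[C:8](=[CH:1]/O)[NH:7][CH2:3][CH2:9]C>>C/[C:8]([C@H:1](O)[CH2:9]C)=[NH+:7]/[CH2-:3]`. The steps of one class all share one pattern of changing bonds between the same elements; in this step a carbon-carbon bond forms, a carbon-carbon bond breaks, a carbon-nitrogen single bond becomes a double bond and a carbon-carbon double bond becomes a single bond; the members are steps that start from one molecule, taken from a public data set and computed anew. Of a structure only the changing bonds, and which of them have an atom in common, decide on membership; 9 non-hydrogen atoms is the largest member's size. The reactant, `C[CH2:9][CH2:3][NH:7]/[C:8](C)=[CH:1]\O`, is an uncharged open chain. C8 carries a methyl group and N7, and a double bond joins C8 to C1, which bears a hydroxyl group and one hydrogen. N7 bears one hydrogen and a propyl chain: C3 is the methylene carbon on N7, and C9 is the neighbouring methylene carbon, which carries the terminal methyl group. C3-C9 breaks and C9-C1 forms. C8-C1 drops to a single bond, and N7-C8 rises to a double bond. The product, `[CH2-:3]/[NH+:7]=[C:8](/C)[C@H:1](O)[CH2:9]C`, is also an open chain, and it is new in these respects: C1 is now a stereocentre with an ethyl group, made up of C9 and its methyl group, beside its hydroxyl group and hydrogen; N7 bears a formal positive charge; and C3 is a methylene end with a formal negative charge. These two neighbouring charges cancel, and the product as drawn is neutral overall. Both barriers count from the minimum at the reactant end of the path, at B3LYP-D3(BJ)/def2-SVP, with geometries and harmonic frequencies of that level, as an ideal gas at 298.15 K and 1 atm; in this class one molecule passes through the saddle point. From electronic to Gibbs free energy a barrier adds three changes: zero-point energy, thermal enthalpy, and entropy times minus the temperature. In electronic energy the barrier is 83.2 kcal/mol, in free energy 80.2 kcal/mol: this step's correction comes to -3.0 kcal/mol. In the 36 steps counted for this class the median correction is -2.3 kcal/mol, four in five from -3.8 kcal/mol to -0.8 kcal/mol; this step's correction lies inside that range. An estimate for a further step of the class: its electronic barrier with 2.3 kcal/mol taken off, give or take 1.5 kcal/mol; at least four counted steps in five bear that out. The rule's answer for this step is 80.9 kcal/mol, the calculated barrier 80.2 kcal/mol; they part by 0.7 kcal/mol: inside the margin.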